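What sits on the reacting atoms? In `c1ccc([CH:8]=[N+:7]=[N-:3])cc1.c1coc([C:5]#[CH:6])c1>>c1ccc([C@@H:8]2[N:7]=[N:3][CH:6]=[C:5]2c2ccco2)cc1`, C8 carries a phenyl group and one hydrogen, C5 carries a furan ring, and C6 carries one hydrogen. C8 is bonded to N7, and N7 is bonded to N3. As drawn, from left to right, this step is a 1,3-dipolar cycloaddition of a diazo compound to an alkyne. C8-C5 and N3-C6 are the two new bonds, and they close a ring of five atoms. C8-N7 drops to a single bond, and C5-C6 drops to a double bond.

How hard should this be? The forecaster reasoned that joining C8 to the substituted carbon C5 was a mismatched orientation. The forecaster thought that the phenyl and furan groups would deactivate both partners by delocalizing the reacting orbitals. It concluded that both effects would push the barrier up. For the reaction energy, the forecaster reasoned that trading the alkyne pi bond and the dipole for two sigma bonds would release much energy. It expected the weak azo linkage in the ring to temper that gain.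

What must be fixed before any energy means something? The level is ωB97M-V/def2-TZVP//B3LYP-D3(BJ)/def2-SVP in the gas phase, the energies are given in electronic energy and a barrier is counted from the separated molecules, unless something else is named. On that footing the calculation finds a barrier of 13.9 kcal/mol above the separated molecules, in electronic energy at ωB97M-V/def2-TZVP//B3LYP-D3(BJ)/def2-SVP in the gas phase. The blind forecast of 17.0 kcal/mol for the barrier in electronic energy above the separated molecules at ωB97M-V/def2-TZVP//B3LYP-D3(BJ)/def2-SVP in the gas phase was 3.1 kcal/mol too high.

Is that the number to carry away? What do the vibrations change? The calculation has a barrier of 14.7 kcal/mol above the separated molecules, in electronic energy with zero-point energy at ωB97M-V/def2-TZVP//B3LYP-D3(BJ)/def2-SVP in the gas phase. Next comes a barrier of 14.4 kcal/mol above the separated molecules, in enthalpy at ωB97M-V/def2-TZVP//B3LYP-D3(BJ)/def2-SVP in the gas phase. The free energy of activation is the difference in Gibbs free energy between the saddle point and the separated reactants, at a stated temperature and standard state. Here the calculation arrives at a barrier of 27.1 kcal/mol above the separated molecules, in free energy (harmonic, 1 atm) at ωB97M-V/def2-TZVP//B3LYP-D3(BJ)/def2-SVP in the gas phase. Another treatment of the vibrations brings a barrier of 28.4 kcal/mol above the separated molecules, in free energy (low modes after Grimme, 1 atm) at ωB97M-V/def2-TZVP//B3LYP-D3(BJ)/def2-SVP in the gas phase. Does the standard state matter? One choice of it gives a barrier of 25.2 kcal/mol above the separated molecules, in free energy (harmonic, 1 M) at ωB97M-V/def2-TZVP//B3LYP-D3(BJ)/def2-SVP in the gas phase. The companion value is a barrier of 26.5 kcal/mol above the separated molecules, in free energy (low modes after Grimme, 1 M) at ωB97M-V/def2-TZVP//B3LYP-D3(BJ)/def2-SVP in the gas phase.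

Does the answer depend on the functional and basis set? Keeping the structures of the saddle point and of the minima on both sides as B3LYP-D3(BJ)/def2-SVP gave them, the barrier in electronic energy above the separated molecules in the gas phase is 10.3 kcal/mol at B3LYP-D3(BJ)/def2-SVP, 16.3 kcal/mol at M06-2X/def2-TZVP, 12.3 kcal/mol at PBE0-D3(BJ)/def2-TZVP, 13.5 kcal/mol at ωB97X-D/def2-SVP and 13.9 kcal/mol at ωB97M-V/def2-TZVP. Against the geometry's own level, from B3LYP-D3(BJ)/def2-SVP to M06-2X/def2-TZVP//B3LYP-D3(BJ)/def2-SVP the barrier, counted from the separated molecules, rises by 6.0 kcal/mol; both barriers are in electronic energy in the gas phase. Likewise, from B3LYP-D3(BJ)/def2-SVP to PBE0-D3(BJ)/def2-TZVP//B3LYP-D3(BJ)/def2-SVP the barrier, counted from the separated molecules, rises by 2.0 kcal/mol; both barriers are in electronic energy in the gas phase. The third comparison is this: from B3LYP-D3(BJ)/def2-SVP to ωB97X-D/def2-SVP//B3LYP-D3(BJ)/def2-SVP the barrier, counted from the separated molecules, rises by 3.2 kcal/mol; both barriers are in electronic energy in the gas phase.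

And a surrounding medium? Going from the gas phase to the SMD (solvation model based on density) continuum model of toluene at B3LYP-D3(BJ)/def2-SVP, in electronic energy, raises the barrier, counted from the separated molecules, by 1.3 kcal/mol. Next, going from the gas phase to the SMD (solvation model based on density) continuum model of acetonitrile at B3LYP-D3(BJ)/def2-SVP, in electronic energy, raises the barrier, counted from the separated molecules, by 1.6 kcal/mol. Then, going from the gas phase to a conductor-like polarizable continuum model of acetonitrile at B3LYP-D3(BJ)/def2-SVP, in electronic energy, raises the barrier, counted from the separated molecules, by 1.8 kcal/mol.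

Where does the step lead? The path ends with a reaction energy that comes to -48.8 kcal/mol between the minima at the two ends of the path, in electronic energy at ωB97M-V/def2-TZVP//B3LYP-D3(BJ)/def2-SVP in the gas phase. The geometry's own level has a reaction energy that comes to -44.6 kcal/mol between the minima at the two ends of the path, in electronic energy at B3LYP-D3(BJ)/def2-SVP in the gas phase. The calculation also gives a reaction energy that comes to -56.4 kcal/mol between the separate, relaxed molecules of the two sides, in electronic energy at ωB97M-V/def2-TZVP//B3LYP-D3(BJ)/def2-SVP in the gas phase. The blind forecast of -45.0 kcal/mol for the reaction energy in electronic energy between the separate, relaxed molecules of the two sides at ωB97M-V/def2-TZVP//B3LYP-D3(BJ)/def2-SVP in the gas phase was 11.4 kcal/mol too high.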